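`O=[N+]([O-])c1ccc([C:6]([O:1][CH2:8][CH:4]=[CH2:3])=[S:5])cc1`

Which groups sit on the reacting atoms? C6 carries a benzene ring with a nitro group para to it, a double bond to S5 and a single bond to O1. O1 carries an allyl group: its methylene carbon C8 is joined to the methine carbon C4, and C4 is double-bonded to the terminal methylene carbon C3. The reactant is an allyl thionoester of para-nitrobenzoic acid, with the allyl group joined through oxygen.

The reaction as drawn is `O=[N+]([O-])c1ccc([C:6]([O:1][CH2:8][CH:4]=[CH2:3])=[S:5])cc1>>O=[N+]([O-])c1ccc([C:6](=[O:1])[S:5][CH2:3][CH:4]=[CH2:8])cc1`.

The step drawn here, read from left to right, is a concerted [3,3] rearrangement of an O-allylic thiono compound to the S-allylic thiolo compound.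

Which bonds change, and between which atoms? A new bond forms between sulfur and the terminal alkene carbon, S5-C3. On the oxygen side, O1-C8 breaks. C6-O1 rises to a double bond, and S5-C6 drops to a single bond. In the chain, C8-C4 rises to a double bond, and C4-C3 drops to a single bond. At the saddle point the reacting atoms O1, C8, C4, C3, S5 and C6 form a ring of six atoms, a chair.

What is new in the product? It is the allyl thiolo ester, with a carbonyl group at C6 and the allyl group joined through sulfur. S5 now bears the methylene carbon C3, and the alkene ends at C8.

Geometries from B3LYP-D3(BJ)/def2-SVP; on them electronic energies in the gas phase, barriers from the reactant at its lowest located minimum.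

27.6 kcal/mol at B3LYP-D3(BJ)/def2-SVP, 31.6 kcal/mol at ωB97M-V/def2-TZVP: this step's barrier moves by +4.0 kcal/mol between the two.

That move has a median of +5.1 kcal/mol in its class (201 steps computed alike) and runs from +4.1 kcal/mol to +5.8 kcal/mol in eight of ten: this step lies under the lower end of that span.

What carries over to a next step computed alike is the barrier at B3LYP-D3(BJ)/def2-SVP plus the class's median, with an allowance of 1.0 kcal/mol, as an estimate of the barrier at ωB97M-V/def2-TZVP: of the steps counted, eight of ten or more bear that out.

With nothing added this step's barriers at B3LYP-D3(BJ)/def2-SVP and at ωB97M-V/def2-TZVP lie 4.0 kcal/mol apart; adding the median gives 32.7 kcal/mol and leaves 1.1 kcal/mol: outside the allowance.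

This step belongs to the 201 steps counted.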